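`CC(C)/[CH:3]=[S+:1]/[O-:5].C[C:8](C(F)F)=[CH2:7]>>CC(C)[C@H:3]1[S:1][O:5][CH2:7][C@:8]1(C)C(F)F`

`CC(C)/[CH:3]=[S+:1]/[O-:5].CC[C:8](C)=[CH2:7]>>CC[C@@:8]1(C)[C@H:3](C(C)C)[S:1][O:5][CH2:7]1`

One class holds both reactions shown: taken from left to right as drawn, either one is a 1,3-dipolar cycloaddition of a sulfine (a thiocarbonyl oxide) to an alkene.

The difluoromethyl member and the ethyl member both start from the same sulfine, `CC(C)/[CH:3]=[S+:1]/[O-:5]`: an isopropyl group on carbon C3, a double bond from C3 to sulfur S1, and oxygen O5 on S1, with a formal plus charge on S1 and a formal minus charge on O5. On the left-hand side of each reaction, this sulfine is paired with an alkene whose methylene end, C7, is double-bonded to C8. C8 carries a methyl group and the group that differs between the members. On the right-hand side of each reaction stands one neutral molecule, with a ring of five atoms running C3, S1, O5, C7, C8. Two bonds are new there: C3-C8 forms and O5-C7 forms. C3-S1 drops to a single bond, and C8-C7 drops to a single bond. The formal charges on S1 and O5 are gone. The changed group is difluoromethyl in the difluoromethyl member and ethyl in the ethyl member. On the left-hand side it sits directly on C8, an atom of the alkene double bond. On the right-hand side it sits on that same C8, now a ring carbon bonded to C3 and C7.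

A reaction energy is, for both members, the difference between the separate, relaxed molecules of the two sides, left-hand side subtracted from right-hand side; the four numbers rest on the structures optimised at B3LYP-D3(BJ)/def2-SVP; neither the kind of energy nor the medium changes: each number is an electronic reaction energy in the gas phase; reaction energies are ranked with their signs, the more negative being the lower, and not ranked at 1.0 kcal/mol or less apart. For the reaction energy at B3LYP-D3(BJ)/def2-SVP the calculation returns -43.4 kcal/mol for the difluoromethyl member and -39.7 kcal/mol for the ethyl member: a difference of 3.7 kcal/mol, and the difluoromethyl member lies lower. The difluoromethyl member has a reaction energy of -22.7 kcal/mol at B3LYP-D3(BJ)/def2-TZVP, the ethyl member one of -21.4 kcal/mol: the difluoromethyl member is lower in reaction energy by 1.3 kcal/mol. The difference, the ethyl member's reaction energy less the difluoromethyl member's, is itself a reaction energy: that of a formal exchange, the ethyl member's reaction run forwards and the difluoromethyl member's run backwards. Putting B3LYP-D3(BJ)/def2-TZVP in place of B3LYP-D3(BJ)/def2-SVP shifts the difluoromethyl member's reaction energy by +20.7 kcal/mol and the ethyl member's by +18.3 kcal/mol; the difference was +3.7 kcal/mol and becomes +1.3 kcal/mol: a change of 2.4 kcal/mol. In this class, where 480 pairs of 376 reactions are counted, one reaction energy shifts by 18.3 kcal/mol and a pair's difference by 0.6 kcal/mol (median sizes); in eight pairs out of ten the difference changes by 1.5 kcal/mol at most; 374 pairs can be ranked at B3LYP-D3(BJ)/def2-SVP, and at B3LYP-D3(BJ)/def2-TZVP the ranking is unchanged in 329, reversed in 2 and lost, as too close, in 43; that count includes this pair. If the pair is a new one of this class, take the difference at B3LYP-D3(BJ)/def2-TZVP to be its value at B3LYP-D3(BJ)/def2-SVP: within 1.5 kcal/mol of that value eight times out of ten; the lower member stays the lower in 329 of 374 pairs that can be ranked; single reaction energies are shifted at least twice as much, 18.3 kcal/mol against 0.6 kcal/mol in the median; agreement between the two settings is counted; the accuracy of either level is a separate matter. This pair's own difference changes by 2.4 kcal/mol between the two settings, outside the rule's 1.5 kcal/mol; and the difluoromethyl member keeps the lower reaction energy from B3LYP-D3(BJ)/def2-SVP to B3LYP-D3(BJ)/def2-TZVP.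

How often such an estimate holds was counted on some computed cases of the class; for further cases it may hold less often.

On the same geometries the more reliable ωB97M-V/def2-TZVP gives reaction energies of -33.2 kcal/mol for the difluoromethyl member and -31.5 kcal/mol for the ethyl member.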